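Question: how does `N#C/C=C(/N)NN` split into `C#CN` and `N#CNN` in one elementary step, and what does the step cost?

Read the labelled equation `N#[C:9]/[CH:4]=[C:6](/N)[NH:5]N>>N[C:6]#[CH:4].N#[C:9][NH:5]N` for the bonds. N5-C9 forms. C4-C9 breaks, and N5-C6 breaks. The bond C6-C4, drawn double in the reactant, is drawn triple in the aminoalkyne product. In effect the cyano carbon C9 moves from C4 to the hydrazine nitrogen N5, and N5 leaves C6 in the same step. The four reacting atoms C9, C4, C6 and N5 close a ring of four atoms at the transition state.

Now the surroundings. C9 is the carbon of the cyano group and hangs on C4, which also carries one hydrogen. C6 bears an amino group and N5. N5 carries one hydrogen and a terminal amino nitrogen. In the products the amino group stays on C6, and the hydrazine unit goes with the cyano group.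

Three questions are open. How are the three bonds stretched at the saddle point? Which of them changes when? How high is the climb?

For reference, the optimised reactant has C4-C9 measuring 1.41 Å at the reactant end of the path and N5-C6 measuring 1.37 Å. The saddle point shows lengths of 1.52 Å for N5-C9 and 1.56 Å for C4-C9 and 2.22 Å for N5-C6 at the transition state.

How far has each bond come? A convention is needed here: by bond order is meant the Wiberg bond order in the IAO basis, by charge the IAO charge. On that scale N5-C6 has made 76% of its change in bond order at the transition state, and N5-C9 has made 68% of its change in bond order. For the carbon-carbon bond to the cyano group, C4-C9 has made 27% of its change in bond order. The comparison of the two breaking bonds is direct: the bond order of C4-C9 at the transition state, 0.86, is larger than that of N5-C6, 0.30. The alkyne bond in the making appears as C6-C4 with a bond order of 1.94 at the transition state.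

What is the sequence over the whole path? The path has a single stage. Within it, along the path N5-C9 and N5-C6 change together, and along the path C4-C9 lags behind N5-C9. The calculation also assigns a synchronicity of 0.73 at the transition state.

Where between the two ends does the saddle point lie? The transition state is central, and the three forming and breaking bonds have made 57% of their change in bond order on average at the transition state.

Does the electron distribution shift at the carbon that gives up the cyano group? The computed values are C4 with a charge of -0.37 e at the reactant end of the path and C4 with a charge of -0.18 e at the transition state.

Now the energies, with their convention: the level is B3LYP-D3(BJ)/def2-SVP in the gas phase and the energies are given in electronic energy, unless something else is named; a barrier is counted from the minimum at the reactant end of the path. The climb to the four-membered saddle point comes out as a 97.1 kcal/mol barrier in electronic energy above the minimum at the reactant end of the path at B3LYP-D3(BJ)/def2-SVP in the gas phase. The end point of the step is given by a reaction energy of 55.3 kcal/mol in electronic energy between the minima at the two ends of the path at B3LYP-D3(BJ)/def2-SVP in the gas phase.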